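Start with what the drawing shows and nothing more: `CC[C:4]#[N+:5][O-:3]` meets `Cl[CH:9]=[CH2:7]`. C4 carries the ethyl group and is triply bonded to N5; N5 has a formal positive charge and O3 a formal negative one. In the alkene, C9 bears the chlorine and its neighbour C7 bears only hydrogens. What has to be known first is which end meets which, and the drawing permits two answers. In the path named substituted carbon at carbon, C4-C9 forms and O3-C7 forms. The product is `CC[C:4]1=[N:5][O:3][CH2:7][C@@H:9]1Cl`, with the chlorine on the ring carbon next to C4. In the path named substituted carbon at oxygen, C4-C7 forms and O3-C9 forms. The product is `CC[C:4]1=[N:5][O:3][C@H:9](Cl)[CH2:7]1`, with the chlorine on the ring carbon next to O3. Both products are five-membered rings of C4, N5, O3, C7 and C9. In either case the alkene's C9-C7 double bond drops to a single bond, and the C4-N5 triple bond drops to a double bond.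

What can be said before any calculation? A blind forecast from the structures alone comes in here. The forecaster reasoned that the largest frontier-orbital coefficient of the alkene would lie on C7, and that C4 would pair with C7. It argued that the chlorine would polarize the double bond in the same sense, leaving partial positive character on C9. The forecaster judged that the other pairing would put the chlorine at the mismatched end, next to the ethyl group. The forecaster expected that the substituted carbon at oxygen path would have the lower barrier.

An energy scale has to be fixed now: unless something else is named, barriers are counted from the separated molecules and given in electronic energy, in the gas phase, at ωB97M-V/def2-TZVP//B3LYP-D3(BJ)/def2-SVP. The blind forecast that the substituted carbon at oxygen path would have the lower barrier does not hold: the barrier in electronic energy above the separated molecules at ωB97M-V/def2-TZVP//B3LYP-D3(BJ)/def2-SVP in the gas phase on the substituted carbon at carbon path, 14.8 kcal/mol, and that on the substituted carbon at oxygen path, 14.2 kcal/mol, are about the same.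

How wide is the gap, exactly? The barrier in electronic energy above the separated molecules at ωB97M-V/def2-TZVP//B3LYP-D3(BJ)/def2-SVP in the gas phase of the substituted carbon at oxygen path and that of the substituted carbon at carbon path lie 0.6 kcal/mol apart, which counts as about the same. Can a name be put on one path? The substituted carbon at oxygen path and the substituted carbon at carbon path lie too close to name a winner.

Barriers say nothing yet about the structures at the top, and those have to be looked at. At each transition state the reacting atoms form a ring of five atoms. Two distances per path are the thing to ask for. One saddle point has lengths of 2.18 Å for C4-C9 and 2.26 Å for O3-C7 at the transition state of the substituted carbon at carbon path, and the other has lengths of 2.15 Å for C4-C7 and 2.40 Å for O3-C9 at the transition state of the substituted carbon at oxygen path.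

Lengths between different pairs of atoms are one measure; a sceptic asks for a second, the bond order. Bond orders are Wiberg bond orders in the IAO basis, at B3LYP-D3(BJ)/def2-SVP. How far have the forming bonds come on average? The mean share of their change in bond order that the two forming bonds have made at the transition state of the substituted carbon at carbon path, 29%, and that at the transition state of the substituted carbon at oxygen path, 26%, are about the same. And where on the path does that put the saddle points? The transition state is early in both paths.

An average can hide a difference between the two bonds of one path, and the next question is how evenly they move. The synchronicity at the transition state of the substituted carbon at oxygen path, 0.76, is smaller than that at the transition state of the substituted carbon at carbon path, 0.92.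

The products differ in where the ring carries the chlorine, and their energies are still unknown. The reaction energy in electronic energy between the separate, relaxed molecules of the two sides at ωB97M-V/def2-TZVP//B3LYP-D3(BJ)/def2-SVP in the gas phase on the substituted carbon at oxygen path, -52.6 kcal/mol, is lower than that on the substituted carbon at carbon path, -48.1 kcal/mol.

One doubt remains: how much do the two barriers depend on the method? The barrier in electronic energy above the separated molecules at B3LYP-D3(BJ)/def2-SVP in the gas phase on the substituted carbon at carbon path, 10.2 kcal/mol, and that on the substituted carbon at oxygen path, 9.7 kcal/mol, are about the same.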